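What has to happen in `C=[C:6](C=O)/[C:8](C)=[N:9]/O>>C=[C:6](C=O)/[N+:9](O)=[C-:8]/C`, and what barrier does the calculation give for it?

The bond to be made is C6-N9 and the bond to be broken is C8-C6. In this step a carbon-nitrogen bond forms and a carbon-carbon bond breaks; the steps of its class, steps that start from one molecule, taken from two public data sets and computed anew, all share this pattern of bonds between the same elements. In the steps of one class the same bonds change and the same ones share an atom; the members have at most 10 non-hydrogen atoms.

Start with the reactant, `C=[C:6](C=O)/[C:8](C)=[N:9]/O`, an open-chain oxime of a ketone with its alkene carbon C6 bonded directly to the oxime carbon C8. C8 carries a methyl group, a double bond to N9 and the single bond to C6. N9 carries a hydroxyl group. C6 has three neighbours, all of them carbon: a terminal methylene group joined by a double bond, the carbon of an aldehyde group, and C8. The group headed by C6 travels from one end of the double bond between C8 and N9 to the other end. In the product, `C=[C:6](C=O)/[N+:9](O)=[C-:8]/C`, N9 has three partners, namely C6, the hydroxyl oxygen and C8, and it bears a formal positive charge. C8 bears a formal negative charge and has two neighbours, N9 and the methyl carbon. These two formal charges stand on neighbouring atoms of a neutral molecule.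

Both barriers are electronic energies in the gas phase, counted from the minimum at the reactant end of the path, on geometries from B3LYP-D3(BJ)/def2-SVP. 74.8 kcal/mol at B3LYP/def2-SVP, 75.2 kcal/mol at B3LYP-D3(BJ)/def2-SVP: this step's barrier moves by +0.4 kcal/mol between the two. Over 297 steps of the class, computed alike, that change has a median of -0.3 kcal/mol; its middle eight tenths run from -1.0 kcal/mol to +0.4 kcal/mol: this step lies at the upper edge of that span. A small median move, -0.3 kcal/mol: the allowance is what to mind; what carries over to a next step computed alike is the barrier at B3LYP/def2-SVP plus the class's median, with an allowance of 0.7 kcal/mol, as an estimate of the barrier at B3LYP-D3(BJ)/def2-SVP: it held in eight of ten or more of these steps. This step's own barriers, 74.8 kcal/mol at B3LYP/def2-SVP and 75.2 kcal/mol at B3LYP-D3(BJ)/def2-SVP, differ by 0.4 kcal/mol; the sum with the median, 74.5 kcal/mol, is 0.7 kcal/mol off, within the allowance; for this one step adding the median widens the miss. This step is itself among the 297 steps counted.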